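The forecaster worked from a drawing. It could see the structures and the list of bonds that change, and it saw no number of the calculation.

The step as drawn is `COC(=O)O[C:9]1=[C:5](C(F)(F)F)[CH2:6][N:8]=[N:2][CH2:7]1>>COC(=O)O[C:9]([C:5](C(F)(F)F)=[CH2:6])=[CH2:7].[N:8]#[N:2]`. As drawn, from left to right, this step is a retro-Diels-Alder loss of dinitrogen from a 3,6-dihydropyridazine to a diene.

The ring of the reactant has six atoms. C9 carries the carbonate oxygen and C5 carries the trifluoromethyl group, and these two carbons share the ring double bond. C6 and C7 are the two methylene ends, each tied to one nitrogen of the azo unit. Two bonds break, C6-N8 and C7-N2. C6-C5 and C9-C7 rise to double bonds, C5-C9 drops to a single bond, N2-N8 rises to a triple bond, and the two nitrogens leave as dinitrogen.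

The forecaster reasoned that dinitrogen was an exceptionally stable fragment and that the diene would gain conjugation. It concluded that the step should be strongly exothermic and that the transition state should therefore come early. It expected the two carbon-nitrogen bonds to be stretched only modestly at that point. The trifluoromethyl group on C5 was expected to stiffen its side slightly. The carbonate oxygen on C9 should push lone-pair density into the developing C9-C7 double bond, and that should loosen C7-N2 more readily than C6-N8. The forecaster expected C7-N2 to be the longer of the two breaking bonds. It judged that both substituents would only perturb the barrier. It thought the intrinsic ease of expelling dinitrogen from the ring would set the height of that barrier.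

Now for the calculation, beginning with the two carbon-nitrogen bonds. The path opens with C6-N8 measuring 1.50 Å at the reactant end of the path and C7-N2 measuring 1.50 Å. Next comes C6-N8 measuring 1.79 Å at the transition state, and the forecast of 2.08 Å for C6-N8 is 0.29 Å longer than the calculated value. The other breaking bond shows C7-N2 measuring 1.89 Å, and the forecast of 2.15 Å for C7-N2 is 0.26 Å longer than the calculated value. Side by side, C7-N2 at the transition state, 1.89 Å, is longer than C6-N8, 1.79 Å.

Next the bonding itself: the charges are IAO charges and the bond orders are of Wiberg's kind, in the IAO basis, at B3LYP-D3(BJ)/def2-SVP. The breaking pair shows C6-N8 with a bond order of 0.61 at the transition state and C7-N2 with a bond order of 0.55. The bond order of C7-N2 at the transition state, 0.55, is smaller than that of C6-N8, 0.61. The carbon framework has C6-C5 with a bond order of 1.25 at the transition state, C9-C7 with a bond order of 1.29 and C5-C9 with a bond order of 1.46. The departing nitrogen pair has N2-N8 with a bond order of 2.37. The charges on that pair are N2 with a charge of -0.09 e at the reactant end of the path and N2 with a charge of -0.05 e at the transition state. The neighbouring nitrogen has N8 with a charge of -0.08 e at the reactant end of the path and N8 with a charge of -0.05 e at the transition state.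

Where on the path does the saddle point lie? The path runs in one stage. C6-N8 has made 36% of its change in bond order at the transition state, and C7-N2 has made 42% of its change in bond order. The two breaking bonds have made 39% of their change in bond order on average, and the blind forecast that the transition state would be early holds: the saddle point is early.

That leaves the energy. Energies are given in enthalpy at ωB97M-V/def2-TZVP//B3LYP-D3(BJ)/def2-SVP in the gas phase, unless something else is named, and a barrier is counted from the minimum at the reactant end of the path. The whole step comes with a -37.2 kcal/mol reaction energy in enthalpy between the minima at the two ends of the path at ωB97M-V/def2-TZVP//B3LYP-D3(BJ)/def2-SVP in the gas phase.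

Then the height of the pass, with a check on the surrounding medium to begin. Going from the gas phase to the SMD (solvation model based on density) continuum model of acetonitrile at B3LYP-D3(BJ)/def2-SVP, in electronic energy, raises the barrier, counted from the reactant at its lowest located minimum, by 1.9 kcal/mol. Going from the gas phase to the SMD (solvation model based on density) continuum model of toluene at B3LYP-D3(BJ)/def2-SVP, in electronic energy, raises the barrier, counted from the reactant at its lowest located minimum, by 1.2 kcal/mol. With the other toluene model, going from the gas phase to a conductor-like polarizable continuum model of toluene at B3LYP-D3(BJ)/def2-SVP, in electronic energy, moves the barrier, counted from the reactant at its lowest located minimum, by 0.6 kcal/mol, which counts as about the same.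

The choice of method is the remaining check. Keeping the structures of the saddle point and of the minima on both sides as B3LYP-D3(BJ)/def2-SVP gave them, the barrier in enthalpy above the minimum at the reactant end of the path in the gas phase is 8.5 kcal/mol at B3LYP-D3(BJ)/def2-SVP, 9.7 kcal/mol at M06-2X/6-311+G(d,p), 10.8 kcal/mol at PBE0-D3(BJ)/def2-TZVP, 14.2 kcal/mol at ωB97X-D/def2-SVP and 11.0 kcal/mol at ωB97M-V/def2-TZVP. The blind forecast of 27.0 kcal/mol for the barrier in enthalpy above the minimum at the reactant end of the path at ωB97M-V/def2-TZVP//B3LYP-D3(BJ)/def2-SVP in the gas phase lies 16.0 kcal/mol over the calculated value.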